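Bonds to account for in `CC[C@@H:9](C)[C:2](=O)[N:6]=[N+:3]=[N-:8]>>CC[C@@H:9](C)[N:6]=[C:2]=O.[N:3]#[N:8]`: C9-N6 has to be made, C9-C2 and N6-N3 have to be broken. As drawn, from left to right, this step is a Curtius rearrangement.

Notes for later, left side first. The reactant `CC[C@@H:9](C)[C:2](=O)[N:6]=[N+:3]=[N-:8]` is an acyl azide, and it is the one molecule on the left: the step has no second partner. Its reacting chain runs C9, C2, N6, N3, N8. C2 is a carbonyl carbon, bonded to its oxygen, to C9 and, by a single bond, to N6. N6 has a double bond to N3, and N3 has a double bond to N8. As drawn, N3 carries the formal positive charge and N8 the formal negative one, while N6 carries no charge and no hydrogen. C9 is a stereocentre with four different neighbours: a hydrogen, a methyl group, an ethyl group and C2.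

Now the right side. C9-N6 forms, and C9 keeps its hydrogen, methyl group and ethyl group. The stereo mark at C9 is drawn the same on both sides, with N6 standing in the place of C2. C2-N6 rises to a double bond, and C2 keeps its double bond to oxygen, giving the isocyanate `CC[C@@H:9](C)[N:6]=[C:2]=O`, in which C2 has two neighbours, N6 and the oxygen. N3 and N8 leave as dinitrogen, `[N:3]#[N:8]`, and N3-N8 rises to a triple bond. Both products are drawn with no formal charges.

Counted from the reactant at its lowest located minimum: electronic energies, gas phase, geometries from B3LYP-D3(BJ)/def2-SVP throughout. From B3LYP-D3(BJ)/def2-SVP to ωB97M-V/def2-TZVP this step's barrier goes from 34.0 kcal/mol to 26.1 kcal/mol: by -7.9 kcal/mol. In its class, 203 steps computed alike, the same change comes to -8.0 kcal/mol in the median and to between -9.1 kcal/mol and -7.2 kcal/mol in eight of ten: this step lies inside that span. For a next step of this class computed alike: add the class's median to the barrier at B3LYP-D3(BJ)/def2-SVP and allow for 1.1 kcal/mol: so near the sum came to the barrier at ωB97M-V/def2-TZVP in eight of ten or more of these steps. For this step the sum is 26.0 kcal/mol and the barrier at ωB97M-V/def2-TZVP 26.1 kcal/mol: 0.1 kcal/mol apart, within the allowance.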